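The bonds that have to be made and broken can be read from the labelled reaction `C[C:3]1=[CH:11][C@@H:2]2[C:4](=O)[O:5][C@H:1]1[CH:10]=[C:8]2c1ccc([N+](=O)[O-])cc1>>C[c:3]1[cH:11][cH:2][c:8](-c2ccc([N+](=O)[O-])cc2)[cH:10][cH:1]1.O=[C:4]=[O:5]`. The step drawn here, read from left to right, is a retro-Diels-Alder loss of carbon dioxide from the bicyclic adduct of a 2-pyrone and an alkyne. Two bonds break, C2-C4 and C1-O5, and no bond forms between atoms that are unconnected in the reactant. The reactant is a bicycle with two bridgehead carbons, C1 and C2, each bearing one hydrogen. Three bridges of two atoms each join these bridgeheads, so the skeleton holds three six-membered rings. One bridge is the lactone unit: C2 is bonded to the carbonyl carbon C4, C4 to the ring oxygen O5, and O5 to C1. Another bridge is the double bond between C3 and C11: C3 is attached to C1 and carries a methyl group, and C11 is attached to C2 and carries a hydrogen. The remaining bridge is the double bond between C8 and C10: C8 is attached to C2 and carries an aryl ring with a nitro group para to the point of attachment, and C10 is attached to C1 and carries a hydrogen. Breaking C2-C4 and C1-O5 detaches the lactone bridge from both bridgeheads. The two atoms of that bridge and the carbonyl oxygen on C4 make up the carbon dioxide molecule, in which O5-C4 rises to a double bond. The six carbons C1, C3, C11, C2, C8 and C10 remain in one ring. Within it, C2-C11, C2-C8, C3-C1 and C1-C10, drawn as single bonds in the reactant, gain double-bond character, while C11-C3 and C8-C10, drawn as double bonds there, become bonds of a benzene ring. That benzene ring is what is new in the product: the methyl group on C3 and the nitro-bearing aryl ring on C8 stand para to each other, so the product is a biaryl. Both barriers count from the reactant at its lowest located minimum, at B3LYP-D3(BJ)/def2-SVP, with geometries and harmonic frequencies of that level, as an ideal gas at 298.15 K and 1 atm; in this class one molecule passes through the saddle point. The Gibbs free energy of activation is the electronic barrier plus the changes in zero-point energy and thermal enthalpy, plus the entropy term, which is minus the temperature times the change in entropy. 14.1 kcal/mol in electronic energy, 12.4 kcal/mol in free energy: a correction of -1.7 kcal/mol. The entropy term alone comes to -0.2 kcal/mol: a single molecule keeps its translation and nearly all its rotation on the way to the saddle point. 163 reactions of the class are counted: their median correction is -1.9 kcal/mol, and four of five run from -2.2 kcal/mol to -1.5 kcal/mol; here it lies inside that range. For a further reaction of the class: its electronic barrier less 1.9 kcal/mol, margin 0.4 kcal/mol: enough in at least four of five counted reactions. What the median correction gives here, 12.2 kcal/mol, misses the computed 12.4 kcal/mol by 0.2 kcal/mol: inside the margin.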